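`CC(=O)[C:5]#[N+:8][S-:2].CCN(C)[C:3]#[N:9]`

Start with what hangs on the reacting atoms: an acetyl group on C5 and an amino nitrogen bearing ethyl and methyl on C3, as drawn in `CC(=O)[C:5]#[N+:8][S-:2].CCN(C)[C:3]#[N:9]>>CCN(C)[c:3]1[s:2][n:8][c:5](C(C)=O)[n:9]1`. As drawn, from left to right, this step is a 1,3-dipolar cycloaddition of a nitrile sulfide to a cyano group.

The molecule holding C5 is `CC(=O)[C:5]#[N+:8][S-:2]`: C5-N8 is drawn as a triple bond, N8 carries the formal plus charge, and S2, the end atom, carries the formal minus charge. Its partner is `CCN(C)[C:3]#[N:9]`, where N9-C3 is the triple bond and N9 is a bare end atom with no group on it. On the product side there is one molecule, `CCN(C)[c:3]1[n:9][c:5](C(C)=O)[n:8][s:2]1`, with no formal charges and a five-membered ring of one sulfur, two nitrogens and two carbons. Two bonds are new: S2-C3 joins the sulfur end to the cyano carbon, and C5-N9 joins the nitrile carbon to the cyano nitrogen. N9 ends up between C5 and C3 in the ring. Drawn with alternating bonds, the ring has C5-N8 and N9-C3 as double bonds, each down from a triple bond on the reactant side. No bond drawn on the reactant side is gone from the product side.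

Everything here is at B3LYP-D3(BJ)/def2-SVP in the gas phase, the geometries and harmonic frequencies too; in this class two molecules become one; for both reaction energies the reactant side's energy is taken off the product side's: a difference between the separate, relaxed molecules of the two sides. In electronic energy the reaction energy is -63.3 kcal/mol, with zero-point energy -59.5 kcal/mol: this step's correction comes to +3.8 kcal/mol. Joining two molecules into one turns part of their free motion into vibrations; each vibration holds zero-point energy even at absolute zero, and the product side carries more of that energy. Taking every class together, over 22,029 computed steps in which two molecules become one, none larger than 28 non-hydrogen atoms, the corrections centre on a median of +4.5 kcal/mol, with four in five between +3.4 kcal/mol and +5.6 kcal/mol; without a class to go by, the estimate is the electronic reaction energy plus 4.5 kcal/mol, give or take 1.1 kcal/mol. That margin comes from the classes counted, most of them cycloadditions, and holds less often outside them. The 61 steps counted for this class have their median correction at +3.7 kcal/mol, and four in five of the corrections lie between +3.4 kcal/mol and +4.9 kcal/mol; this step lies inside that range. With the class known, add 3.7 kcal/mol to a further step's electronic reaction energy to get the one with zero-point energy, with a margin of 1.2 kcal/mol, that range's farthest reach from its median; a margin here is on the correction alone, not on the reaction energy's own accuracy. Worked on this step, the rule by the count of molecules gives -58.8 kcal/mol; computed: -59.5 kcal/mol; 0.7 kcal/mol apart, inside the count's margin of 1.1 kcal/mol. The class's rule, worked likewise: -63.3 kcal/mol plus 3.7 kcal/mol gives -59.6 kcal/mol, 0.1 kcal/mol from the computed -59.5 kcal/mol, inside the class's margin of 1.2 kcal/mol; of the two the class's rule lands nearer.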